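Which bonds must be made and broken to turn the open chain into the bicycle in `N[C:8](N)=[CH:3][NH:2][CH:9]=[O:4]>>N[C:8]1(N)[O:4][CH:9]2[CH:3]1[NH:2]2`, and how high is the barrier of this step in two kinds of calculation? This step is classed by the bonds that change in it: a carbon-carbon bond forms, a carbon-oxygen bond forms, a carbon-carbon double bond becomes a single bond and a carbon-oxygen double bond becomes a single bond; the other members are steps that start from one molecule, taken from a public data set and computed anew, that share this pattern. In the steps of one class the same bonds change and the same ones share an atom; the members have at most 9 non-hydrogen atoms.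

C9-C3 and C8-O4 have to be made, and in the drawing no bond breaks outright: C8-C3 drops to a single bond and C9-O4 drops to a single bond. The reactant is a single open-chain molecule with no ring. C8 carries two amino groups and a double bond to C3, and C3 carries one hydrogen and N2. N2 carries one hydrogen and links C3 to C9, the carbon of a formyl group, which holds one hydrogen and a double bond to O4. C8-O4 joins the two ends of the labelled chain, and C9-C3 closes across N2. At the saddle point four of the five labelled atoms form a ring, and the other lies outside it.

The product `N[C:8]1(N)[O:4][CH:9]2[NH:2][CH:3]21` is bicyclic: a four-membered ring of C8, O4, C9 and C3 shares the new C9-C3 bond with a three-membered ring of C3, C9 and N2. C8 now holds O4 beside its two amino groups, C9 holds O4, N2 and C3, C3 holds C8, C9 and N2, and O4 bridges C8 and C9.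

Barriers from the minimum at the reactant end of the path, in electronic energy, in the gas phase, on geometries optimised at B3LYP-D3(BJ)/def2-SVP. From B3LYP-D3(BJ)/def2-SVP to ωB97M-V/def2-TZVP this step's barrier goes from 59.2 kcal/mol to 52.4 kcal/mol: by -6.8 kcal/mol. Eight of ten of the 118 steps of its class computed alike show a move between -4.7 kcal/mol and -1.2 kcal/mol, with a median of -2.7 kcal/mol: this step lies under the lower end of that span. An estimate for a next step of the class computed alike: its barrier at B3LYP-D3(BJ)/def2-SVP and the class's median on top, 2.0 kcal/mol either way, for the barrier at ωB97M-V/def2-TZVP; eight of ten or more of the counted steps bear that out. Two distances for this step: 6.8 kcal/mol between its barriers at B3LYP-D3(BJ)/def2-SVP and at ωB97M-V/def2-TZVP as they stand, 4.1 kcal/mol once the median is added (56.5 kcal/mol): the latter is outside the allowance. This step belongs to the 118 steps counted.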